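`CC[C:1]#[N+:4][N-:9]C.Fc1ccc([C:2]#[CH:3])cc1`

Five atoms make up the ring in which the bonds change: C1, N4, N9, C2 and C3. They carry these labels in the reaction as drawn, `CC[C:1]#[N+:4][N-:9]C.Fc1ccc([C:2]#[CH:3])cc1>>CC[c:1]1[n:4][n:9](C)[c:2](-c2ccc(F)cc2)[cH:3]1`. The step drawn here, read from left to right, is a 1,3-dipolar cycloaddition of a nitrile imine to an alkyne. On the left stands `CC[C:1]#[N+:4][N-:9]C`, a chain of C1, N4 and N9 with a formal positive charge on N4 and a formal negative charge on N9; C1 carries an ethyl group and N9 a methyl group. Its partner `[CH:3]#[C:2]c1ccc(F)cc1` has a triple bond between C2 and C3; C2 carries a fluorophenyl group and C3 a hydrogen. C1-N4 is also drawn as a triple bond, and N4-N9 links the two nitrogens on both sides of the reaction. Two bonds form, C1-C3 and N9-C2, and each joins one end of the chain to one end of the triple bond of the partner. In the product `CC[c:1]1[cH:3][c:2](-c2ccc(F)cc2)[n:9](C)[n:4]1` the ring runs C1, N4, N9, C2, C3 and back to C1. The fluorophenyl group on C2 stands beside the methyl group on N9, the ethyl group stays on C1, and N4 carries no group. The formal charges of the left side are absent from the structure on the right.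

With the atoms named, the path can be followed from the reactant end. The level is B3LYP-D3(BJ)/def2-SVP in the gas phase and the energies are given in electronic energy, unless something else is named; a barrier is counted from the complex of the two partners. By bond order is meant the Wiberg bond order in the IAO basis, by charge the IAO charge. How far apart do the pairs C1, C3 and N9, C2 stand near the start of the stretch? At 1% of the stretch of the path in which the bonds change the electronic energy at B3LYP-D3(BJ)/def2-SVP in the gas phase is 6.8 kcal/mol above the complex of the two partners, with C1-C3 at 2.58 Å (bond order 0.08), N9-C2 at 2.71 Å (0.06).

Where does the transition state lie? The transition state lies at 18% of the stretch of the path in which the bonds change. How far have the two forming bonds come there, measured by bond order? The two forming bonds have made 14% of their change in bond order at the transition state, on average: by that measure (under 40% early, over 60% late) it is early; where it lies on the way, in per cent of the stretch, is another measure. How high does the transition state stand? The calculation finds a barrier in electronic energy above the complex of the two partners at B3LYP-D3(BJ)/def2-SVP in the gas phase that comes to 8.4 kcal/mol. Beside it stands a barrier in electronic energy above the complex of the two partners at ωB97M-V/def2-TZVP//B3LYP-D3(BJ)/def2-SVP in the gas phase that comes to 10.3 kcal/mol. The path runs in one stage.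

Where do C1, C3, N9 and C2 stand beyond the transition state? At 77% of the stretch of the path in which the bonds change the electronic energy at B3LYP-D3(BJ)/def2-SVP in the gas phase is 54.2 kcal/mol below the complex of the two partners, with C1-C3 at 1.52 Å (bond order 1.12), N9-C2 at 1.81 Å (0.87). The point at 77% of that stretch is not the path's end: its energy stands 49.9 kcal/mol above the minimum at the product end of the path. The step has a -104.1 kcal/mol reaction energy in electronic energy between the minima at the two ends of the path at B3LYP-D3(BJ)/def2-SVP in the gas phase.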